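When `C=CC(=C)Br` meets `[CH2:2]=[CH:5]C(=O)N(C)C`, which carbon of the diene ends up bonded to C5, the alkene carbon that carries the dimethylamide group?

The labels settle what is at stake. In the diene, `Br[C:1]([CH:8]=[CH2:6])=[CH2:9]`, the bromine stands on C1, C9 is the methylene end attached to C1, and C6 is the methylene end attached to C8. In the partner, `CN(C)C(=O)[CH:5]=[CH2:2]`, C5 carries the dimethylamide group and C2 is the methylene end.

Which bonds change on every path? A ring of six carbons closes, C8-C1 rises to a double bond, and C6-C8, C1-C9 and C5-C2 each drop to a single bond. The fork lies in the two new bonds. On the para paths C6-C5 forms and C9-C2 forms, and the product is `CN(C)C(=O)[C@@H:5]1[CH2:6][CH:8]=[C:1](Br)[CH2:9][CH2:2]1`, with two ring carbons between C1 and C5 on each side. On the meta paths C6-C2 forms and C9-C5 forms, and the product is `CN(C)C(=O)[C@@H:5]1[CH2:2][CH2:6][CH:8]=[C:1](Br)[CH2:9]1`, with C9 alone between C1 and C5 on one side.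

Each pairing can go by an exo or an endo transition state. That gives four paths, all with the diene s-cis and the reacting atoms in a ring of six atoms. What does each transition state look like, how high does each barrier stand, and does the para or meta pairing, or the exo or endo name, separate them?

The shape of each transition state comes in two measures, distance and bond order. Here by bond order is meant the Wiberg bond order in the IAO basis, at B3LYP-D3(BJ)/def2-SVP.

Start with the exo para path. Its optimised saddle point has 2.48 Å for C6-C5 and 2.08 Å for C9-C2 at the transition state of the exo para path. In bond order, C6-C5 has made 27% of its change in bond order, and C9-C2 has made 44% of its change in bond order.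

The exo meta path joins the atoms the other way round, and its saddle point shows 2.12 Å for C6-C2 and 2.41 Å for C9-C5 at the transition state of the exo meta path. In bond order, C6-C2 has made 41% of its change in bond order, and C9-C5 has made 29% of its change in bond order.

The endo para path brings back the para pairing, with 2.47 Å for C6-C5 and 2.10 Å for C9-C2 at the transition state of the endo para path. In bond order, C6-C5 has made 26% of its change in bond order, and C9-C2 has made 44% of its change in bond order.

The endo meta path completes the set, with 2.12 Å for C6-C2 and 2.42 Å for C9-C5 at the transition state of the endo meta path. In bond order, C6-C2 has made 42% of its change in bond order, and C9-C5 has made 28% of its change in bond order.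

How high do these four saddle points stand? The level is ωB97M-V/def2-TZVP//B3LYP-D3(BJ)/def2-SVP in the gas phase and the energies are given in electronic energy, unless something else is named; a barrier is counted from the separated molecules. The exo para path has a barrier of 15.1 kcal/mol in electronic energy above the separated molecules at ωB97M-V/def2-TZVP//B3LYP-D3(BJ)/def2-SVP in the gas phase on the exo para path. The exo meta path shows a barrier of 15.3 kcal/mol in electronic energy above the separated molecules at ωB97M-V/def2-TZVP//B3LYP-D3(BJ)/def2-SVP in the gas phase on the exo meta path. The endo para path comes to a barrier of 16.6 kcal/mol in electronic energy above the separated molecules at ωB97M-V/def2-TZVP//B3LYP-D3(BJ)/def2-SVP in the gas phase on the endo para path. The endo meta path has a barrier of 16.1 kcal/mol in electronic energy above the separated molecules at ωB97M-V/def2-TZVP//B3LYP-D3(BJ)/def2-SVP in the gas phase on the endo meta path.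

What of the two exo paths, set side by side? In the calculation, the barrier in electronic energy above the separated molecules at ωB97M-V/def2-TZVP//B3LYP-D3(BJ)/def2-SVP in the gas phase of the exo meta path and that of the exo para path lie 0.2 kcal/mol apart, which counts as about the same. The exo para path and the exo meta path lie too close to name a winner.

Does the exo or endo name separate the paths within one pairing? For the para pairing, the barrier in electronic energy above the separated molecules at ωB97M-V/def2-TZVP//B3LYP-D3(BJ)/def2-SVP in the gas phase on the endo para path, 16.6 kcal/mol, is higher than that on the exo para path, 15.1 kcal/mol. For the meta pairing, the barrier in electronic energy above the separated molecules at ωB97M-V/def2-TZVP//B3LYP-D3(BJ)/def2-SVP in the gas phase on the exo meta path, 15.3 kcal/mol, and that on the endo meta path, 16.1 kcal/mol, are about the same. The four paths together span a range of 1.5 kcal/mol between the lowest and the highest value of the barrier in electronic energy above the separated molecules at ωB97M-V/def2-TZVP//B3LYP-D3(BJ)/def2-SVP in the gas phase in the series.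

Which new bond has come further on the para paths? At the transition state of the exo para path, C6-C5 is less advanced than C9-C2, and at the transition state of the endo para path, C9-C2 is further along than C6-C5.

And the distances on the meta paths? C9-C5 at the transition state of the exo meta path, 2.41 Å, is longer than C6-C2, 2.12 Å, and C9-C5 at the transition state of the endo meta path, 2.42 Å, is longer than C6-C2, 2.12 Å.

Where on the way to the products do the saddle points stand? The transition state is early in all four paths.

And the products themselves? In rising order of the reaction energy in electronic energy between the separate, relaxed molecules of the two sides at ωB97M-V/def2-TZVP//B3LYP-D3(BJ)/def2-SVP in the gas phase: the endo para path, -49.3 kcal/mol, and the exo para path, -49.3 kcal/mol, and the endo meta path, -49.2 kcal/mol, and the exo meta path, -49.2 kcal/mol, about the same.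

Two more numbers stand beside the exo pair. The exo para path has a barrier of 8.4 kcal/mol in electronic energy above the separated molecules at B3LYP-D3(BJ)/def2-SVP in the gas phase on the exo para path. The exo meta path shows a barrier of 8.8 kcal/mol in electronic energy above the separated molecules at B3LYP-D3(BJ)/def2-SVP in the gas phase on the exo meta path.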